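`COC[C:5](COC)=[S+:2][O-:7].C[C:6]#[C:3]Br`

The ring to watch at the saddle point holds five reacting atoms, C5, S2, O7, C6 and C3, and the step as drawn is `COC[C:5](COC)=[S+:2][O-:7].C[C:6]#[C:3]Br>>COC[C:5]1(COC)[S:2][O:7][C:6](C)=[C:3]1Br`. As drawn, from left to right, this step is a 1,3-dipolar cycloaddition of a sulfine (a thiocarbonyl oxide) to an alkyne. What must be settled before any number? In the drawing, C5 carries the two methoxymethyl arms and is double-bonded to S2, which carries O7; C3 carries the bromine and C6 the methyl group. Two bonds form, C5-C3 and O7-C6. C5-S2 drops to a single bond, and C3-C6 is triple on the left and double on the right.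

Where do the geometries come from? The saddle point and the minima on both sides were optimised at B3LYP-D3(BJ)/def2-SVP, and every other level is a single point on those geometries. How high is the barrier, and how far does that number differ from level to level? How far does the reaction energy differ? What follows is electronic energy at B3LYP-D3(BJ)/def2-SVP in the gas phase wherever nothing else is named, with each barrier counted from the separated molecules. The opening figure is a barrier of 7.8 kcal/mol in electronic energy above the separated molecules at B3LYP-D3(BJ)/def2-SVP in the gas phase.

Is that figure tied to its level? The first single point offers a barrier of 19.5 kcal/mol in electronic energy above the separated molecules at B3LYP/6-31G(d)//B3LYP-D3(BJ)/def2-SVP in the gas phase. The next brings a barrier of 7.4 kcal/mol in electronic energy above the separated molecules at B3LYP-D3(BJ)/6-31G(d)//B3LYP-D3(BJ)/def2-SVP in the gas phase. And with a new basis set? The calculation reaches a barrier of 16.1 kcal/mol in electronic energy above the separated molecules at B3LYP-D3(BJ)/def2-TZVP//B3LYP-D3(BJ)/def2-SVP in the gas phase. Two levels remain: one yields a barrier of 11.8 kcal/mol in electronic energy above the separated molecules at M06-2X/6-31G(d)//B3LYP-D3(BJ)/def2-SVP in the gas phase, the other a barrier of 19.8 kcal/mol in electronic energy above the separated molecules at M06-2X/def2-TZVP//B3LYP-D3(BJ)/def2-SVP in the gas phase.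

The same question goes to the two ends of the path. The opening figure here is a -69.8 kcal/mol reaction energy in electronic energy between the separate, relaxed molecules of the two sides at B3LYP-D3(BJ)/def2-SVP in the gas phase. The single points then offer a -59.9 kcal/mol reaction energy in electronic energy between the separate, relaxed molecules of the two sides at B3LYP/6-31G(d)//B3LYP-D3(BJ)/def2-SVP in the gas phase and a -69.0 kcal/mol reaction energy in electronic energy between the separate, relaxed molecules of the two sides at B3LYP-D3(BJ)/6-31G(d)//B3LYP-D3(BJ)/def2-SVP in the gas phase. Next comes a -51.7 kcal/mol reaction energy in electronic energy between the separate, relaxed molecules of the two sides at B3LYP-D3(BJ)/def2-TZVP//B3LYP-D3(BJ)/def2-SVP in the gas phase. The remaining two levels give a -74.2 kcal/mol reaction energy in electronic energy between the separate, relaxed molecules of the two sides at M06-2X/6-31G(d)//B3LYP-D3(BJ)/def2-SVP in the gas phase and a -57.2 kcal/mol reaction energy in electronic energy between the separate, relaxed molecules of the two sides at M06-2X/def2-TZVP//B3LYP-D3(BJ)/def2-SVP in the gas phase.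

What separates each barrier from the one at the level of the geometries? Take the levels in the same order. Set against B3LYP-D3(BJ)/def2-SVP, B3LYP/6-31G(d)//B3LYP-D3(BJ)/def2-SVP raises the barrier, counted from the separated molecules, by 11.7 kcal/mol, both in electronic energy in the gas phase. And the next one? Set against B3LYP-D3(BJ)/def2-SVP, B3LYP-D3(BJ)/6-31G(d)//B3LYP-D3(BJ)/def2-SVP moves the barrier, counted from the separated molecules, by 0.4 kcal/mol, which counts as about the same, both in electronic energy in the gas phase. What of the new basis set? Set against B3LYP-D3(BJ)/def2-SVP, B3LYP-D3(BJ)/def2-TZVP//B3LYP-D3(BJ)/def2-SVP raises the barrier, counted from the separated molecules, by 8.2 kcal/mol, both in electronic energy in the gas phase. Two gaps are still open. Of these, set against B3LYP-D3(BJ)/def2-SVP, M06-2X/6-31G(d)//B3LYP-D3(BJ)/def2-SVP raises the barrier, counted from the separated molecules, by 4.0 kcal/mol, both in electronic energy in the gas phase. Then, set against B3LYP-D3(BJ)/def2-SVP, M06-2X/def2-TZVP//B3LYP-D3(BJ)/def2-SVP raises the barrier, counted from the separated molecules, by 12.0 kcal/mol, both in electronic energy in the gas phase.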